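Look at one pair of starting structures, the alkyne `Cl[C:1]#[CH:7]` and the sulfur compound `C[S:3][OH:2]`. Both rival paths begin here, and both do the same three things to the bonds as drawn: O2-H2 breaks, H2 moves onto one carbon of the triple bond, and S3 bonds to the other carbon. What differs is which carbon gets which partner. C1 carries the chlorine, and C7 carries a hydrogen of its own.

One path, written `Cl[C:1]#[CH:7].C[S:3][OH:2]>>C[S@@:3]([C:1](Cl)=[CH2:7])=[O:2]`, joins S3 to C1 and puts H2 on C7, giving `[CH2:7]=[C:1](Cl)[S@:3](C)=[O:2]`. Here C1-S3 and C7-H2 are the new bonds. The other path, written `Cl[C:1]#[CH:7].C[S:3][OH:2]>>C[S@@:3](/[CH:7]=[CH:1]/Cl)=[O:2]`, joins S3 to C7 and puts H2 on C1, giving `C[S@:3](=[O:2])/[CH:7]=[CH:1]/Cl`. Here C7-S3 and C1-H2 are the new bonds. The path with sulfur on the chlorine-bearing carbon is called sulfur at more substituted carbon, and the path with sulfur on the hydrogen-bearing carbon is called sulfur at less substituted carbon. In both products the triple bond between C1 and C7 has become a double bond, and O2 stays on S3, with the O2-S3 single bond now drawn as a double bond. In the one product C7 holds two hydrogens, and C1 holds the chlorine and sulfur; in the other product each carbon holds one hydrogen.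

Two things are open. How far have the new bonds come at each transition state? Which of the two paths has the lower barrier, and by how much?

Begin with the bonds. For this question, charges are IAO charges and bond orders are Wiberg bond orders in the IAO basis, at B3LYP-D3(BJ)/def2-SVP. Take the path with sulfur on C1. C1-S3 has made 43% of its change in bond order at the transition state of the sulfur at more substituted carbon path, and C7-H2 has made 24% of its change in bond order. Now turn to the path with sulfur on C7. C7-S3 has made 43% of its change in bond order at the transition state of the sulfur at less substituted carbon path, and C1-H2 has made 28% of its change in bond order.

How high does each transition state stand above the two separated molecules? The level is ωB97M-V/def2-TZVP//B3LYP-D3(BJ)/def2-SVP in the gas phase, the energies are given in electronic energy and a barrier is counted from the separated molecules, unless something else is named. In the calculation, from the sulfur at more substituted carbon path to the sulfur at less substituted carbon path the barrier in electronic energy above the separated molecules at ωB97M-V/def2-TZVP//B3LYP-D3(BJ)/def2-SVP in the gas phase goes up by 3.8 kcal/mol, from 10.2 kcal/mol to 14.0 kcal/mol. And the verdict between the two? The sulfur at more substituted carbon path is favoured over the sulfur at less substituted carbon path, of the paths computed.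

What sets the two transition states apart? You can start with the breaking bond. Where does O2-H2 stand on the path with sulfur on C1? At the transition state of the sulfur at more substituted carbon path, O2-H2 is less advanced than C1-S3, and at the transition state of the sulfur at more substituted carbon path, O2-H2 and C7-H2 are about equally far along. The two new bonds of that path compare like this: at the transition state of the sulfur at more substituted carbon path, C7-H2 is less advanced than C1-S3. And on the path with sulfur on C7? At the transition state of the sulfur at less substituted carbon path, C1-H2 and O2-H2 are about equally far along.

Where do the transition states sit along their paths? The transition state is early in both paths. Look next at what the two saddle points share: the two paths are about the same in the share of its change in bond order that O2-H2 has made, the charge on S3, the charge on O2 and the charge on H2, all at the transition state.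

Now the two carbons of the triple bond. With sulfur on C1, the carbon taking H2 is C7 with a charge of -0.36 e at the transition state of the sulfur at more substituted carbon path, and the carbon taking S3 is C1 with a charge of -0.11 e. With sulfur on C7, the carbon taking H2 is C1 with a charge of -0.23 e at the transition state of the sulfur at less substituted carbon path, and the carbon taking S3 is C7 with a charge of -0.23 e.

What about the two products? The reaction energy in electronic energy between the separate, relaxed molecules of the two sides at ωB97M-V/def2-TZVP//B3LYP-D3(BJ)/def2-SVP in the gas phase on the sulfur at more substituted carbon path, -38.4 kcal/mol, and that on the sulfur at less substituted carbon path, -37.8 kcal/mol, are about the same. Finally, you can set the two barriers beside each other once again: the barrier in electronic energy above the separated molecules at B3LYP-D3(BJ)/def2-SVP in the gas phase on the sulfur at less substituted carbon path, 8.0 kcal/mol, is higher than that on the sulfur at more substituted carbon path, 4.4 kcal/mol.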